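`C=C/[CH:4]=[CH:2]\[CH:5]=[CH:3]/[CH2:7]C1CCC1>>C=C[CH2:4]/[CH:2]=[CH:5]\[CH:3]=[CH:7]\C1CCC1`

`C=C/[CH:4]=[CH:2]\[CH:5]=[CH:3]/[CH2:7]c1ccc(F)cc1>>C=C[CH2:4]/[CH:2]=[CH:5]\[CH:3]=[CH:7]\c1ccc(F)cc1`

The two reactions drawn here belong to one class: read from left to right, each is a [1,5]-sigmatropic hydrogen shift.

Same in both the cyclobutyl member and the 4-fluorophenyl member: an open chain of seven carbons with three conjugated carbon-carbon double bonds. Start at the methylene end. It is double-bonded to a vinyl carbon, and that carbon is joined to C4. Then C4 is double-bonded to C2, C2 singly bonded to C5, C5 double-bonded to C3, and C3 singly bonded to C7. C7 is the saturated end of the chain, holding H7, a second hydrogen and the varied group. In both reactions the H7-C4 bond forms and the H7-C7 bond breaks. C7-C3 rises to a double bond, and so does C5-C2. C3-C5 drops to a single bond, and so does C2-C4.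

The one thing changed is the group on C7, an atom that loses a bond to hydrogen. The cyclobutyl member carries a saturated four-membered carbon ring. The 4-fluorophenyl member carries a six-membered benzene ring with fluorine on the carbon opposite the point of attachment. Each product has a saturated C4 bearing the former H7 and the vinyl unit, then a conjugated diene running C2, C5, C3, C7, with the varied group still on C7.

Every barrier below is computed at B3LYP-D3(BJ)/def2-SVP in the gas phase; at 1.0 kcal/mol or less a gap counts as too close to call; one set of geometries, from B3LYP-D3(BJ)/def2-SVP, serves both kinds of energy, and the harmonic frequencies come from there too; the two barriers have the same kind of zero: the reactant at its lowest located minimum; for the free energies every molecule counts as an ideal gas at 1 atm and 298.15 K.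

The cyclobutyl member comes to a barrier of 39.7 kcal/mol in electronic energy, the 4-fluorophenyl member to one of 35.9 kcal/mol; the gap is 3.8 kcal/mol, and the lower barrier is the 4-fluorophenyl member's.

In free energy one finds a barrier of 37.6 kcal/mol for the cyclobutyl member and of 34.6 kcal/mol for the 4-fluorophenyl member; between the two lies a gap of 3.0 kcal/mol, the 4-fluorophenyl member being the lower.

From electronic energy to free energy the cyclobutyl member's barrier moves by -2.1 kcal/mol and the 4-fluorophenyl member's by -1.3 kcal/mol; the 4-fluorophenyl member's barrier less the cyclobutyl member's makes a gap of -3.8 kcal/mol before the change and of -3.0 kcal/mol after, a move of 0.8 kcal/mol.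

With 243 pairs of 139 reactions of this class counted, the sizes of the moves have these medians: 1.7 kcal/mol for a barrier, 0.3 kcal/mol for a gap; for eight of ten gaps the move is 0.7 kcal/mol or less; 113 of the pairs have a gap that is called in electronic energy: in free energy the order is kept in 102 of these, turned round in none and too close to call in 11; this pair is among those counted.

As for a further pair of this class, what the gap is in electronic energy serves as the estimate in free energy, and eight of ten stay within 0.7 kcal/mol of that; against a gap's 0.3 kcal/mol, a barrier's own median move is 1.7 kcal/mol: twice as much or more; none of these numbers says how accurate the harmonic treatment is.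

For this pair the gap's move is 0.8 kcal/mol: beyond the 0.7 kcal/mol that covers eight cases of ten; the 4-fluorophenyl member has the lower barrier in electronic energy and in free energy alike: the order holds.

How often such an estimate holds was counted on some computed cases of the class; for further cases it may hold less often.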